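Problem: for `C=[C:5]([O:8]C)[C@:9](C)(N)[C:2]#N>>C=[C:5]=[C:9](C)N.C[O:8][C:2]#N`, how high is the barrier above the reactant, and what are the lengths of O8-C2, C9-C2 and C5-O8 at the transition state? Give the answer in the following convention. The RGD1 data set reports no path followed from this saddle point at a DFT level; it assigned the saddle point to this reaction with a trained classifier. The saddle point and the energies are the set's: electronic energies at B3LYP-D3/TZVP in the gas phase, each side as the set optimised it, each molecule on its own. Ours, at B3LYP-D3(BJ)/def2-SVP on the set's geometries, are the bond orders (Wiberg, IAO basis) and the IAO charges.

I read the reactant. C9 carries a methyl group, an amino group, the cyano carbon C2 and the vinylic carbon C5. C5 holds the methoxy oxygen O8. In the products, O8 sits on C2 in one molecule, and C5 and C9 share a double bond in an allene. I commit to the bond list. O8-C2 forms. C9-C2 breaks. C5-O8 breaks. C9-C5 rises to a double bond.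

What shape does the transition state take? The reacting atoms C2, C9, C5 and O8 form a ring of four atoms.

How long are the three bonds in that ring? The optimised saddle point has O8-C2 at 1.48 Å and C9-C2 at 1.65 Å and C5-O8 at 1.96 Å at the transition state.

How far has each bond changed? In bond order, O8-C2 stands at 65% of its change in bond order, and C5-O8 stands at 63% of its change in bond order. For the carbon-carbon bond, C9-C2 stands at 29% of its change in bond order.

Where does the saddle point lie between the two sides? By the computed bond orders, the saddle point is central.

How high is the climb? The calculation finds an 86.0 kcal/mol barrier above the reactant.

What does the product side cost? I note a reaction energy of 38.8 kcal/mol.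

And the way back? It comes with a 47.1 kcal/mol reverse barrier above the separate products.

Answer: a barrier of 86.0 kcal/mol above the reactant at B3LYP-D3/TZVP; O8-C2 at 1.48 Å and C9-C2 at 1.65 Å and C5-O8 at 1.96 Å at the transition state.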